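`CC(C)O[CH2:2][CH2:9][Se@:4](C)=[O:3]`

Three bonds are at stake here: H2-O3 forms, H2-C2 breaks and C9-Se4 breaks. The reaction as drawn is `CC(C)O[CH2:2][CH2:9][Se@:4](C)=[O:3]>>CC(C)O[CH:2]=[CH2:9].C[Se:4][OH:3]`.

As drawn, from left to right, this step is a selenoxide syn elimination.

Read the left side atom by atom. The reactant `CC(C)O[CH2:2][CH2:9][Se@:4](C)=[O:3]` is an open chain. An isopropyl group is joined to an ether oxygen, that oxygen to C2, C2 to C9, and C9 to Se4. Se4 carries a methyl group and O3, and O3 is drawn with a double bond to selenium. H2 is one of the two hydrogens on C2, and C9 is a methylene carbon.

The right side holds two molecules. One of them, `[CH2:9]=[CH:2]OC(C)C`, keeps the ether oxygen on C2, and C2-C9 rises to a double bond. The other, `C[Se:4][OH:3]`, keeps the methyl group on Se4, O3-Se4 drops to a single bond, and O3 now holds both the former H2 and Se4. H2 has to pass from C2 to O3, and Se4 has to leave C9.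

Following the path takes two conventions. Barriers are counted from the minimum at the reactant end of the path; unless something else is named they are given in electronic energy, in the gas phase, at B3LYP-D3(BJ)/def2-SVP. Further, the bond orders are of Wiberg's kind, in the IAO basis and the charges are IAO charges.

Take H2 and Se4 as the atoms to watch, with C2 and O3 beside them. At 2% of the stretch of the path in which the bonds change the electronic energy at B3LYP-D3(BJ)/def2-SVP in the gas phase is 6.3 kcal/mol above the minimum at the reactant end of the path, with H2-O3 at 1.95 Å (bond order 0.06), H2-C2 at 1.11 Å (0.88), C9-Se4 at 2.15 Å (0.79).

Where on the stretch does the transition state lie? The transition state comes at 53% of the stretch of the path in which the bonds change.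

How far have the forming and breaking bonds come there? The three forming and breaking bonds have made 47% of their change in bond order at the transition state, on average: by that measure (under 40% early, over 60% late) it is central; where it lies on the way, in per cent of the stretch, is another measure. Bond by bond, at the transition state, H2-O3, H2-C2 and C9-Se4 are about equally far along.

How high is that transition state? The climb comes out as a barrier in electronic energy above the minimum at the reactant end of the path at B3LYP-D3(BJ)/def2-SVP in the gas phase that comes to 21.0 kcal/mol. Beside it stands a barrier in electronic energy above the minimum at the reactant end of the path at ωB97M-V/def2-TZVP//B3LYP-D3(BJ)/def2-SVP in the gas phase that comes to 30.5 kcal/mol.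

H2, C2, O3, C9 and Se4 are the atoms to look at once more. At 53% of the stretch of the path in which the bonds change the electronic energy at B3LYP-D3(BJ)/def2-SVP in the gas phase is 21.0 kcal/mol above the minimum at the reactant end of the path, with H2-O3 at 1.31 Å (bond order 0.38), H2-C2 at 1.31 Å (0.50), C9-Se4 at 2.51 Å (0.44).

At 53% of that stretch the path is not yet at its end: the energy there lies 30.1 kcal/mol above the minimum at the product end of the path. The calculation gives a reaction energy in electronic energy between the minima at the two ends of the path at B3LYP-D3(BJ)/def2-SVP in the gas phase that comes to -9.1 kcal/mol.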